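Which groups sit on the atoms that react, and what can be trusted before any energy is known? Start with the drawing: `C[N-:8][N+:6]#[C:2]c1ccc(F)cc1.C1CC1[C:4]#[CH:9]>>C[n:8]1[n:6][c:2](-c2ccc(F)cc2)[cH:9][c:4]1C1CC1`. The methyl group stands on N8, the fluorophenyl group stands on C2, and N6 lies between those two atoms. The cyclopropyl group stands on C4, while C9 carries a hydrogen. Two bonds form, C2-C9 and N8-C4, and the product has a five-membered ring.

The step drawn here, read from left to right, is a 1,3-dipolar cycloaddition of a nitrile imine to an alkyne.

What could be guessed from this alone? The forecaster reasoned that the dipole would be reactive, with a small orbital gap to the alkyne. The forecaster judged that the cyclopropyl group would activate the alkyne only weakly. It reasoned that the fluorophenyl group would stabilise the reactant and raise the barrier slightly. The forecaster argued that two pi bonds would be traded for two sigma bonds. It reasoned that an aromatic pyrazole would form from a high-energy, charge-separated dipole. The reaction should release energy on both counts.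

A sceptic asks next what the word barrier refers to. The setting, unless another is named: electronic energy, ωB97M-V/def2-TZVP//B3LYP-D3(BJ)/def2-SVP, the gas phase, with a barrier measured from the separated molecules.

With those terms agreed, the saddle point shows a barrier that comes to 9.2 kcal/mol in electronic energy above the separated molecules at ωB97M-V/def2-TZVP//B3LYP-D3(BJ)/def2-SVP in the gas phase. The blind forecast of 11.0 kcal/mol for the barrier in electronic energy above the separated molecules at ωB97M-V/def2-TZVP//B3LYP-D3(BJ)/def2-SVP in the gas phase was 1.8 kcal/mol too high, which counts as a hit.

Does the zero-point correction disturb that figure? With it, the saddle point shows a barrier that comes to 9.6 kcal/mol in electronic energy with zero-point energy above the separated molecules at ωB97M-V/def2-TZVP//B3LYP-D3(BJ)/def2-SVP in the gas phase. The enthalpy of activation is the heat content of the saddle point minus that of the separated molecules, with zero-point and thermal energy and the pressure-volume term counted in. That quantity gives a barrier that comes to 9.4 kcal/mol in enthalpy above the separated molecules at ωB97M-V/def2-TZVP//B3LYP-D3(BJ)/def2-SVP in the gas phase.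

What happens once free energy is the question? The harmonic treatment yields a barrier that comes to 21.7 kcal/mol in free energy (harmonic, 1 atm) above the separated molecules at ωB97M-V/def2-TZVP//B3LYP-D3(BJ)/def2-SVP in the gas phase. Grimme's handling of the low modes yields a barrier that comes to 22.7 kcal/mol in free energy (low modes after Grimme, 1 atm) above the separated molecules at ωB97M-V/def2-TZVP//B3LYP-D3(BJ)/def2-SVP in the gas phase. Does the standard state count as well? The harmonic treatment then gives a barrier that comes to 19.8 kcal/mol in free energy (harmonic, 1 M) above the separated molecules at ωB97M-V/def2-TZVP//B3LYP-D3(BJ)/def2-SVP in the gas phase. Grimme's handling then gives a barrier that comes to 20.8 kcal/mol in free energy (low modes after Grimme, 1 M) above the separated molecules at ωB97M-V/def2-TZVP//B3LYP-D3(BJ)/def2-SVP in the gas phase.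

How much hangs on the method? Level after level on the same structures (the saddle point and the minima on both sides, from B3LYP-D3(BJ)/def2-SVP), the barrier in electronic energy above the separated molecules in the gas phase reads 5.1 kcal/mol at B3LYP-D3(BJ)/def2-SVP, 4.9 kcal/mol at PBE0-D3(BJ)/def2-SVP, 6.9 kcal/mol at PBE0-D3(BJ)/def2-TZVP and 9.2 kcal/mol at ωB97M-V/def2-TZVP. Against the level of the geometry, from B3LYP-D3(BJ)/def2-SVP to PBE0-D3(BJ)/def2-SVP//B3LYP-D3(BJ)/def2-SVP the barrier, counted from the separated molecules, moves by 0.2 kcal/mol: the two values count as about the same; both barriers are in electronic energy in the gas phase. In the same comparison, from B3LYP-D3(BJ)/def2-SVP to PBE0-D3(BJ)/def2-TZVP//B3LYP-D3(BJ)/def2-SVP the barrier, counted from the separated molecules, rises by 1.8 kcal/mol; both barriers are in electronic energy in the gas phase.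

Does a continuum medium alter the climb? The barrier, counted from the separated molecules, rises by 1.5 kcal/mol on the way from the gas phase into a conductor-like polarizable continuum model of acetonitrile, at B3LYP-D3(BJ)/def2-SVP, in electronic energy. With the other model of that medium, the barrier, counted from the separated molecules, rises by 1.4 kcal/mol on the way from the gas phase into the SMD (solvation model based on density) continuum model of acetonitrile, at B3LYP-D3(BJ)/def2-SVP, in electronic energy. For the second medium, the barrier, counted from the separated molecules, moves by 0.9 kcal/mol on the way from the gas phase into a conductor-like polarizable continuum model of toluene, at B3LYP-D3(BJ)/def2-SVP, in electronic energy: the two values count as about the same. Its other model adds a last check: the barrier, counted from the separated molecules, rises by 1.2 kcal/mol on the way from the gas phase into the SMD (solvation model based on density) continuum model of toluene, at B3LYP-D3(BJ)/def2-SVP, in electronic energy.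

Where does the step lead? The path ends with a -108.8 kcal/mol reaction energy in electronic energy between the minima at the two ends of the path at ωB97M-V/def2-TZVP//B3LYP-D3(BJ)/def2-SVP in the gas phase. The geometry's level shows a -104.5 kcal/mol reaction energy in electronic energy between the minima at the two ends of the path at B3LYP-D3(BJ)/def2-SVP in the gas phase. The two sides have a -114.7 kcal/mol reaction energy in electronic energy between the separate, relaxed molecules of the two sides at ωB97M-V/def2-TZVP//B3LYP-D3(BJ)/def2-SVP in the gas phase. The blind forecast of -82.0 kcal/mol for the reaction energy in electronic energy between the separate, relaxed molecules of the two sides at ωB97M-V/def2-TZVP//B3LYP-D3(BJ)/def2-SVP in the gas phase was 32.7 kcal/mol too high.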